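What is the barrier of the step `CC(=O)[N-:4]/[N+:9](C)=[N:7]/C.C[C:8]([N+](=O)[O-])=[CH2:3]>>CC(=O)[N:4]1[N:9](C)[N:7](C)[C@@:8](C)([N+](=O)[O-])[CH2:3]1`, and how does the number quoted for it depend on the kind of energy chosen?

Two bonds have to form, N7-C8 and N4-C3. N7-N9 drops to a single bond, and C8-C3 drops to a single bond. Every atom of both molecules ends up in the product. C8 bears the nitro group and a methyl group, and C3 is the methylene end of the alkene. N4 carries the acetyl group, while N7 and N9 carry a methyl group each. In the azimine, N9 has the formal positive charge and N4 the formal negative one. The product is a five-membered ring of three nitrogens and two carbons.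

The step drawn here, read from left to right, is a 1,3-dipolar cycloaddition of an azimine to an alkene.

The saddle point has the exo shape, with the nitro group as the reference group. How high does it stand above the two separated molecules? And what becomes of that height as each term is placed on top of the bare electronic energy?

Unless something else is named, an energy here is an electronic energy at ωB97M-V/def2-TZVP on geometries from B3LYP-D3(BJ)/def2-SVP in the gas phase, and a barrier is counted from the separated molecules. On this convention, the calculation arrives at a 7.4 kcal/mol barrier in electronic energy above the separated molecules at ωB97M-V/def2-TZVP//B3LYP-D3(BJ)/def2-SVP in the gas phase.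

Zero-point energy is the first term to enter, and the saddle point then stands at a 9.0 kcal/mol barrier in electronic energy with zero-point energy above the separated molecules at ωB97M-V/def2-TZVP//B3LYP-D3(BJ)/def2-SVP in the gas phase.

The enthalpy of activation is the difference in enthalpy between the transition state and the separated molecules, with zero-point energy, thermal energy and pressure-volume work included in each. For this step, the computed value is an 8.4 kcal/mol barrier in enthalpy above the separated molecules at ωB97M-V/def2-TZVP//B3LYP-D3(BJ)/def2-SVP in the gas phase.

Free energy comes next, and here the step shows a 23.2 kcal/mol barrier in free energy (harmonic, 1 atm) above the separated molecules at ωB97M-V/def2-TZVP//B3LYP-D3(BJ)/def2-SVP in the gas phase. As for the size of that shift, going from electronic energy to free energy (harmonic, 1 atm) at B3LYP-D3(BJ)/def2-SVP in the gas phase raises the barrier, counted from the separated molecules, by 15.8 kcal/mol.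

The treatment of the low modes is a further choice, and with it the step has a 23.0 kcal/mol barrier in free energy (low modes after Grimme, 1 atm) above the separated molecules at ωB97M-V/def2-TZVP//B3LYP-D3(BJ)/def2-SVP in the gas phase.

The standard state remains as the final choice. With harmonic modes, the computed height is a 21.3 kcal/mol barrier in free energy (harmonic, 1 M) above the separated molecules at ωB97M-V/def2-TZVP//B3LYP-D3(BJ)/def2-SVP in the gas phase. The variant that combines both choices stands at a 21.1 kcal/mol barrier in free energy (low modes after Grimme, 1 M) above the separated molecules at ωB97M-V/def2-TZVP//B3LYP-D3(BJ)/def2-SVP in the gas phase.

Where does the path end? It ends at the ring `CC(=O)N1C[C@](C)([N+](=O)[O-])N(C)N1C`. The step has a reaction energy in electronic energy between the minima at the two ends of the path at B3LYP-D3(BJ)/def2-SVP in the gas phase that comes to -26.4 kcal/mol. The path shows a reaction energy in electronic energy between the minima at the two ends of the path at ωB97M-V/def2-TZVP//B3LYP-D3(BJ)/def2-SVP in the gas phase that comes to -31.0 kcal/mol.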